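Look at the substituents in `CC[C@@H:3]1[CH2:7][C:2](c2ccccc2)=[N:5]1>>CC/[CH:3]=[N:5]\[C:2](c1ccccc1)=[CH2:7]`: a phenyl ring sits on C2 and an ethyl group sits on C3. The step drawn here, read from left to right, is a four-electron ring opening of a 1-azetine. The starting material `CC[C@@H:3]1[CH2:7][C:2](c2ccccc2)=[N:5]1` is a small ring of four atoms, three carbons and one nitrogen. C2 is the carbon end of the ring's carbon-nitrogen double bond, and its one substituent is the phenyl ring. N5 is the nitrogen end of that double bond; it carries no hydrogen and no substituent, and its two neighbours are C2 and C3. C3 is a stereocentre in the drawing and carries the ethyl group, one hydrogen and its two ring bonds, to N5 and to C7. C7 is a methylene carbon with two hydrogens, bonded to C2 and C3. The step opens the ring at one place: C7-C3 breaks. C7-C2 rises to a double bond, N5-C3 rises to a double bond, and C2-N5 drops to a single bond. No hydrogen changes place between the two sides of the reaction, and the phenyl and ethyl groups stay on their carbons. The product `[CH2:7]=[C:2](/[N:5]=[CH:3]\CC)c1ccccc1` is an open chain with two new double bonds, one from C2 to the terminal methylene C7 and one from N5 to C3. C3 now bears the ethyl group and one hydrogen, and the drawing marks no stereocentre there. As drawn, the ethyl group and C2 stand on the same side of the new carbon-nitrogen double bond. Both barriers are electronic energies in the gas phase, counted from the reactant at its lowest located minimum, on geometries from B3LYP-D3(BJ)/def2-SVP. +3.2 kcal/mol: by so much this step's barrier moves from B3LYP-D3(BJ)/def2-SVP, 38.4 kcal/mol, to ωB97M-V/def2-TZVP, 41.6 kcal/mol. In its class, 328 steps computed alike, the same change comes to +3.7 kcal/mol in the median and to between +2.7 kcal/mol and +5.3 kcal/mol in eight of ten: this step lies inside that span. What to allow for on a next step of this class computed alike: 1.6 kcal/mol around the barrier at B3LYP-D3(BJ)/def2-SVP with the class's median added, as in eight of ten or more of these steps. For this step too the sum came within the allowance: 42.1 kcal/mol, 0.5 kcal/mol from its barrier at ωB97M-V/def2-TZVP.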